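Student: How high is the barrier for this cycloaddition, and does the answer depend on how it is counted?

Tutor: Let us start with the two molecules as drawn. The diene `C/[CH:3]=[CH:5]/[CH:8]=[CH:1]/OC(C)=O` carries an acetoxy group on C1 and a methyl group on C3, with C8 and C5 between them. The alkene `C/[CH:6]=[CH:7]/[N+](=O)[O-]` carries a methyl group on C6 and a nitro group on C7. In the product `CC(=O)O[C@H:1]1[CH:8]=[CH:5][C@@H:3](C)[C@@H:7]([N+](=O)[O-])[C@@H:6]1C` the bonds C3-C7 and C1-C6 are new bonds. C3-C5, C8-C1 and C7-C6 each drop to a single bond, while C5-C8 rises to a double bond. At the transition state the reacting atoms form a ring of six atoms, and its shape is endo.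

From these structures alone, the forecaster reasoned that the acetoxy oxygen acts as a donor on the diene. It reasoned that the nitro group acts as a strong acceptor on the alkene. With such a pairing the climb was expected to cost less than in an unactivated case. For the reaction energy, the forecaster argued that two pi bonds are traded for two sigma bonds, which should release much energy. It thought that the substituents around the new ring would trim this gain.

Before any energy, a word on conventions: the level is ωB97M-V/def2-TZVP//B3LYP-D3(BJ)/def2-SVP in the gas phase and the energies are given in electronic energy, unless something else is named; a barrier is counted from the separated molecules. For this saddle point the calculation gives a barrier of 16.4 kcal/mol in electronic energy above the separated molecules at ωB97M-V/def2-TZVP//B3LYP-D3(BJ)/def2-SVP in the gas phase. On that climb, the blind forecast of 15.0 kcal/mol for the barrier in electronic energy above the separated molecules at ωB97M-V/def2-TZVP//B3LYP-D3(BJ)/def2-SVP in the gas phase lies 1.4 kcal/mol under the calculated value and counts as a hit. Across the whole step the computed result is a -45.1 kcal/mol reaction energy in electronic energy between the separate, relaxed molecules of the two sides at ωB97M-V/def2-TZVP//B3LYP-D3(BJ)/def2-SVP in the gas phase. The blind forecast of -36.0 kcal/mol for the reaction energy in electronic energy between the separate, relaxed molecules of the two sides at ωB97M-V/def2-TZVP//B3LYP-D3(BJ)/def2-SVP in the gas phase lies 9.1 kcal/mol over the calculated value.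

Now to your second question, the level of theory. Keeping the structures of the saddle point and of the minima on both sides as B3LYP-D3(BJ)/def2-SVP gave them, the barrier in electronic energy above the separated molecules in the gas phase is 9.3 kcal/mol at B3LYP-D3(BJ)/def2-SVP, 14.6 kcal/mol at B3LYP-D3(BJ)/def2-TZVP, 15.7 kcal/mol at M06-2X/def2-TZVP, 15.7 kcal/mol at ωB97X-D/6-311+G(d,p) and 16.4 kcal/mol at ωB97M-V/def2-TZVP. Each can also be quoted as a shift against the level of the geometry. Set against B3LYP-D3(BJ)/def2-SVP, B3LYP-D3(BJ)/def2-TZVP//B3LYP-D3(BJ)/def2-SVP raises the barrier, counted from the separated molecules, by 5.2 kcal/mol, both in electronic energy in the gas phase. Set against B3LYP-D3(BJ)/def2-SVP, M06-2X/def2-TZVP//B3LYP-D3(BJ)/def2-SVP raises the barrier, counted from the separated molecules, by 6.4 kcal/mol, both in electronic energy in the gas phase. Finally, set against B3LYP-D3(BJ)/def2-SVP, ωB97X-D/6-311+G(d,p)//B3LYP-D3(BJ)/def2-SVP raises the barrier, counted from the separated molecules, by 6.4 kcal/mol, both in electronic energy in the gas phase.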